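Which groups sit on the reacting atoms as drawn? The reaction is `COc1ccc([N+:3]([CH-:8][CH:2]=[CH2:1])=[CH2:6])cc1>>COc1ccc([N:3]2[CH:8]=[CH:2][CH2:1][CH2:6]2)cc1`. N3 bears a phenyl ring with a methoxy group para to N3, and N3 carries the formal positive charge. As drawn, from left to right, this step is a 1,5-electrocyclisation of a C-vinyl azomethine ylide.

What stands on the remaining two bonds of N3? One is the double bond to C6, a methylene end with two hydrogens. The other is the single bond to C8, a carbon with one hydrogen that carries the formal negative charge. C8 is joined to C2, and C2-C1 is the drawn double bond of the vinyl group, which ends in the methylene carbon C1. C6, C8, C2 and C1 bear hydrogens and no other substituent, and the aryl ring on N3 is the sole substituent of the chain.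

How long is that chain? C6, N3, C8, C2 and C1 make five atoms in a row, and C6 and C1 are its two ends.

Which bonds change? C6-C1 forms, and it is the one new bond. N3-C6 drops to a single bond. C2-C1 drops to a single bond. C8-C2 rises to a double bond.

What is new in the product `COc1ccc([N:3]2[CH:8]=[CH:2][CH2:1][CH2:6]2)cc1`? It has a five-membered ring of N3, C8, C2, C1 and C6, closed by C6-C1, with its one double bond between C8 and C2. N3, now neutral, keeps its aryl ring, and C1 and C6 are methylene carbons of the ring.

The geometries come from B3LYP-D3(BJ)/def2-SVP; the barriers, electronic energies in the gas phase, count from the reactant at its lowest located minimum. The barrier of this step: 9.3 kcal/mol at M06-2X/def2-TZVP; 7.7 kcal/mol at ωB97M-V/def2-TZVP; the move, -1.6 kcal/mol. That move has a median of -1.7 kcal/mol in its class (49 steps computed alike) and runs from -2.4 kcal/mol to -1.4 kcal/mol in eight of ten: this step lies inside that span. A next step of this class computed alike: its barrier at M06-2X/def2-TZVP plus the class's median, give or take 0.7 kcal/mol, is what to expect at ωB97M-V/def2-TZVP: it held in eight of ten or more of these steps. For this step the sum is 7.6 kcal/mol and the barrier at ωB97M-V/def2-TZVP 7.7 kcal/mol: 0.1 kcal/mol apart, within the allowance; without the median added the miss is 1.6 kcal/mol; this step is one of the 49 steps counted.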